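`Clc1ccccc1[C:7]([CH:4]=[C:5]=[O:2])=[O:10].C[C:8]#[CH:1]>>C[c:8]1[o:10][c:7](-c2ccccc2Cl)[cH:4][c:5](=[O:2])[cH:1]1`

`Clc1ccccc1[C:7]([CH:4]=[C:5]=[O:2])=[O:10].CO[C:8]#[CH:1]>>CO[c:8]1[o:10][c:7](-c2ccccc2Cl)[cH:4][c:5](=[O:2])[cH:1]1`

The pair shown is made of two reactions of a single class: each time, from left to right as drawn, a [4+2] cycloaddition of an alpha-oxoketene with an alkyne to a 4H-pyran-4-one.

One change separates the two structures: the methyl member has a methyl group on C8, and the methoxy member has a methoxy group there, bound to C8 through its oxygen.

Left-hand side, both members: two separate molecules. One is the alpha-oxoketene. C7 carries a chlorophenyl ring, has a double bond to O10 and a single bond to C4; C4 is doubly bonded to C5, and C5 doubly bonded to O2. The other is the alkyne, with a triple bond C8-C1 and a hydrogen on C1.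

Right-hand side, both members: one molecule with a six-membered ring. Going round it, the ring atoms are O10, C7, C4, C5, C1 and C8.

Bonds to note: O10-C8 forms and C5-C1 forms, and these are the two new connections. No pair of bonded atoms comes apart. Written with localised bonds, the ring shows further changes: O10-C7 drops to a single bond, C7-C4 rises to a double bond, C4-C5 drops to a single bond, and C8-C1 is a double bond in place of the triple one.

Where the changed group sits: bonded to C8 on both sides, so directly on an atom whose bonds change. C8 is an alkyne carbon on the left and a ring carbon between O10 and C1 on the right. In the methoxy member, the group's methyl carbon stands beyond that oxygen.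

Two reaction energies within 1.0 kcal/mol of each other are too close to call; otherwise the more negative one is named as the lower; one definition serves both members: right-hand side less left-hand side, taken between the separate, relaxed molecules of the two sides; gas phase and electronic energy are common to the four reaction energies; the four numbers rest on the structures optimised at B3LYP-D3(BJ)/def2-SVP.

For the reaction energy at M06-2X/def2-TZVP the calculation returns -58.0 kcal/mol for the methyl member and -70.3 kcal/mol for the methoxy member: the methoxy member is lower in reaction energy by 12.3 kcal/mol.

At ωB97M-V/def2-TZVP, -58.5 kcal/mol is computed as the reaction energy of the methyl member, -70.8 kcal/mol as that of the methoxy member: the methoxy member is lower in reaction energy by 12.3 kcal/mol.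

Subtracting the methyl member's reaction energy from the methoxy member's gives the energy of a formal exchange: the methoxy member's reaction forwards, the methyl member's backwards.

Putting ωB97M-V/def2-TZVP in place of M06-2X/def2-TZVP shifts the methyl member's reaction energy by -0.5 kcal/mol and the methoxy member's by -0.5 kcal/mol: the difference stays at -12.3 kcal/mol, the same to the tenth.

Within the class (335 counted pairs from 231 reactions), a reaction energy shifts by 0.5 kcal/mol in the median, a difference by 0.3 kcal/mol (sizes only); eight in ten differences change by 0.6 kcal/mol at most; 215 pairs can be ranked at M06-2X/def2-TZVP, and at ωB97M-V/def2-TZVP the ranking is unchanged in 203, reversed in none and lost, as too close, in 12; the pairs counted for the class include this pair.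

On a further pair from this class, estimate the difference at ωB97M-V/def2-TZVP by the one at M06-2X/def2-TZVP; eight times out of ten the two lie within 0.6 kcal/mol; the ranking is kept in 203 of 215 ranked pairs; a difference changes by 0.3 kcal/mol in the median, a reaction energy on its own shifts by 0.5 kcal/mol: more, though not twice as much; the accuracy of either level is not what these counts test.

In this pair the difference is the same to the tenth at both settings, within the rule's 0.6 kcal/mol; at M06-2X/def2-TZVP as at ωB97M-V/def2-TZVP, the lower reaction energy belongs to the methoxy member.

How often such an estimate holds was counted on some computed cases of the class; for further cases it may hold less often.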